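`O=c1o[cH:9][c:2](Cl)[cH:7][cH:1]1.CS[C:8]#[CH:5]>>CS[C:8]1=[CH:5][C@@H:1]2C(=O)O[C@H:9]1[C:2](Cl)=[CH:7]2`

`O=c1o[cH:9][c:2](Cl)[cH:7][cH:1]1.[CH:5]#[CH:8]>>O=C1O[C@H:9]2[C:2](Cl)=[CH:7][C@@H:1]1[CH:5]=[CH:8]2`

Each of the two reactions drawn here, read from left to right, is a Diels-Alder reaction of a 2-pyrone with an alkyne.

The single change between the two structures is the group on C8 of the alkyne: the methylthio member has a methylthio group there, attached through sulfur, and the hydrogen member has a hydrogen atom, its alkyne being ethyne. C8 is itself a reacting atom, an atom that gains a bond, and its alkyne neighbour C5 bears hydrogen in both members. The pyrone is the same in both: a six-membered ring of five carbons and one oxygen, with a carbonyl oxygen on the carbon beside the ring oxygen. Round the ring from the ring oxygen run C9, C2, C7 and C1, and C1 is bonded to the carbonyl carbon. A chlorine atom sits on C2. In both members two bonds form, C1-C5 and C9-C8, and no bond breaks. C1-C7 and C2-C9 each drop to a single bond, C7-C2 rises to a double bond, and C5-C8, a triple bond in the alkyne, is a double bond in the product. Each product is a bridged bicycle with C1 and C9 as bridgeheads, joined by three bridges: the ester group, C7-C2 with its chlorine, and C5-C8 with the group on C8.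

Electronic energy and the level B3LYP-D3(BJ)/def2-SVP apply to every barrier here; either member's barrier starts from the separated molecules; one set of geometries, from the gas phase, serves both media; no lower barrier is named where the two lie within 1.0 kcal/mol.

The methylthio member's barrier stands at 15.0 kcal/mol and the hydrogen member's at 17.5 kcal/mol in the gas phase; between the two lies a gap of 2.5 kcal/mol, the methylthio member being the lower.

The methylthio member comes to a barrier of 15.6 kcal/mol in a conductor-like polarizable continuum model of toluene, the hydrogen member to one of 17.9 kcal/mol; the methylthio member's is the lower by 2.3 kcal/mol.

Between the gas phase and the conductor-like model of toluene the two barriers move by +0.6 kcal/mol (the methylthio member) and +0.4 kcal/mol (the hydrogen member); taken as the hydrogen member's barrier less the methylthio member's, the gap is +2.5 kcal/mol in the gas phase and +2.3 kcal/mol in the conductor-like model of toluene, a move of 0.2 kcal/mol.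

Across 533 counted pairs of 315 reactions in this class, a single barrier moves by a median of 0.7 kcal/mol, the gap of a pair by a median of 0.2 kcal/mol, signs left aside; eight of ten gaps stay within 0.5 kcal/mol; the order that is called in the gas phase, in 344 pairs, stands in the conductor-like model of toluene in 320, is turned round in none and is too close to call in 24; the count takes in this pair too.

If a further pair of this class is in question, what the gap is in the gas phase serves as the estimate in the conductor-like model of toluene, and eight of ten stay within 0.5 kcal/mol of that; a barrier by itself moves by 0.7 kcal/mol in the median, at least twice as far as a gap (0.2 kcal/mol); these numbers are on the change of medium alone, not on how true the continuum model is.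

This pair's own move of the gap, 0.2 kcal/mol, lies within the 0.5 kcal/mol that covers eight cases of ten; and the order stands: the lower barrier is the methylthio member's in the gas phase and in the conductor-like model of toluene.

How often such an estimate holds was counted on some computed cases of the class; for further cases it may hold less often.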